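`N#CC[N:2]=[N+:8]=[N-:4].C[C:6]1=[CH:3]C1`

Look at the ring of atoms in which everything happens here. Start at N2, go to N8, on to N4, cross to C6, step to C3, and you are back at N2: five atoms, three from one partner and two from the other.

The three nitrogens belong to the azide `N#CC[N:2]=[N+:8]=[N-:4]`. N2 is the nitrogen that bears the methylene group with the cyano group at its end; N8 is the central nitrogen, drawn with a positive charge; N4 is the terminal one, drawn with a negative charge. The two carbons belong to `C[C:6]1=[CH:3]C1`, a ring of three carbons with one double bond. C6 is the end of that double bond that bears the methyl group, and C3 is the end that bears a hydrogen.

Now compare with the product, `C[C@:6]12C[C@H:3]1[N:2](CC#N)[N:8]=[N:4]2`. What has to happen? N2-C3 forms and N4-C6 forms. C3-C6 drops to a single bond, yet it stays in place, so the small carbon ring survives and now shares that edge with a new ring of five atoms. On the nitrogen side, N2-N8 drops to a single bond, and the formal charges on N8 and N4 are gone.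

That leaves you with questions which the drawing alone leaves open. How high is the climb? Where on the path does the transition state lie? And do the changes come in one sweep, or is there a pause on the way?

You need two conventions for the walk along the path. On bonding, by bond order is meant the Wiberg bond order in the IAO basis. On energies, what follows is electronic energy at B3LYP-D3(BJ)/def2-SVP in the gas phase wherever nothing else is named, with each barrier counted from the complex of the two partners.

Begin near the reactant end and keep your eye on the two gaps between nitrogen and carbon. 26% into the stretch of the path in which the bonds change, the electronic energy at B3LYP-D3(BJ)/def2-SVP in the gas phase stands at 14.7 kcal/mol above the complex of the two partners; N2-C3 is 2.31 Å long (bond order 0.20), N4-C6 is 2.30 Å long (0.21).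

Where is the saddle point, seen from there? In the calculation, the transition state comes at 29% of the stretch of the path in which the bonds change. Judged by how far the bond changes have come, the transition state is early. Which of the two new bonds has come further at that point? The computed bond orders say that at the transition state, N4-C6 and N2-C3 are about equally far along.

How high is it, then? The path's own summit is a 14.8 kcal/mol barrier in electronic energy above the complex of the two partners at B3LYP-D3(BJ)/def2-SVP in the gas phase. Single-point energies on the same geometries give an 18.5 kcal/mol barrier in electronic energy above the complex of the two partners at ωB97M-V/def2-TZVP//B3LYP-D3(BJ)/def2-SVP in the gas phase.

Past the summit, is there any resting place, any sign of an intermediate? As for the form of the path, along the path the bonds change in one stage. You can follow each new bond by the place at which its change is at the midpoint: N2-C3 reaches half of its change at 52% of the stretch of the path in which the bonds change, and N4-C6 reaches half of its change at 50% of that stretch.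

Go on to the product end. Look once again at the same two distances, which by now are ring bonds of the bicyclic product, and at the energy beside them. 100% into the stretch of the path in which the bonds change, the electronic energy at B3LYP-D3(BJ)/def2-SVP in the gas phase stands at 39.9 kcal/mol below the complex of the two partners; N2-C3 is 1.55 Å long (bond order 0.95), N4-C6 is 1.50 Å long (0.99).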